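`C[C:3](=O)[C@:2]1(C)[CH:7]=[CH:6][C:8]([N+](=O)[O-])=[CH:4]1`

In the reactant, C2 is a ring carbon that carries a methyl group and an acetyl group, whose carbonyl carbon is C3. One ring neighbour of C2 is C7, which bears one hydrogen and is joined by a double bond to C6. The other neighbour is C4, joined by a double bond to C8, and C8 bears the nitro group. The ring counts five carbons. The reaction as drawn is `C[C:3](=O)[C@:2]1(C)[CH:7]=[CH:6][C:8]([N+](=O)[O-])=[CH:4]1>>C[C:3](=O)[C@H:7]1[C:2](C)=[CH:4][C:8]([N+](=O)[O-])=[CH:6]1`.

Reading the two sides against each other, the acetyl group leaves C2 and ends on C7, while the methyl group stays on C2, the hydrogen stays on C7 and the nitro group stays on C8. C3-C7 forms and C3-C2 breaks. C2-C4 rises to a double bond, and C6-C8 rises to a double bond; C7-C6 drops to a single bond, and C8-C4 drops to a single bond. As drawn, from left to right, this step is a [1,5]-sigmatropic shift of an acyl group around a cyclopentadiene ring.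

The saddle point and the minima on both sides were optimised at B3LYP-D3(BJ)/def2-SVP in the gas phase, and every other level named here is a single point on those structures. How high is the barrier for carrying C3 from C2 to C7, and what reaction energy goes with it? How far do these numbers differ from level to level on the same structures?

The level is B3LYP-D3(BJ)/def2-SVP in the gas phase, the energies are given in electronic energy and a barrier is counted from the reactant at its lowest located minimum, unless something else is named. For this step the calculation gives a barrier of 17.5 kcal/mol at B3LYP-D3(BJ)/def2-SVP in the gas phase, in electronic energy, above the reactant at its lowest located minimum. The step comes with a -3.0 kcal/mol reaction energy at B3LYP-D3(BJ)/def2-SVP in the gas phase, in electronic energy, between the reactant and the product, each at its lowest located minimum.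

The first single point keeps the basis set of the optimisation and yields a barrier of 17.4 kcal/mol at B3LYP/def2-SVP//B3LYP-D3(BJ)/def2-SVP in the gas phase, in electronic energy, above the reactant at its lowest located minimum. Beside it stands a -3.7 kcal/mol reaction energy at B3LYP/def2-SVP//B3LYP-D3(BJ)/def2-SVP in the gas phase, in electronic energy, between the reactant and the product, each at its lowest located minimum. From B3LYP-D3(BJ)/def2-SVP to B3LYP/def2-SVP//B3LYP-D3(BJ)/def2-SVP the barrier, counted from the reactant at its lowest located minimum, moves by 0.1 kcal/mol: the two values count as about the same; both barriers are in electronic energy in the gas phase.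

Two further single points keep the functional of the optimisation and change the basis set. One of them yields a barrier of 17.6 kcal/mol at B3LYP-D3(BJ)/6-31G(d)//B3LYP-D3(BJ)/def2-SVP in the gas phase, in electronic energy, above the reactant at its lowest located minimum. It comes with a -3.2 kcal/mol reaction energy at B3LYP-D3(BJ)/6-31G(d)//B3LYP-D3(BJ)/def2-SVP in the gas phase, in electronic energy, between the reactant and the product, each at its lowest located minimum. From B3LYP-D3(BJ)/def2-SVP to B3LYP-D3(BJ)/6-31G(d)//B3LYP-D3(BJ)/def2-SVP the barrier, counted from the reactant at its lowest located minimum, moves by 0.1 kcal/mol: the two values count as about the same; both barriers are in electronic energy in the gas phase.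

The other one yields a barrier of 17.6 kcal/mol at B3LYP-D3(BJ)/def2-TZVP//B3LYP-D3(BJ)/def2-SVP in the gas phase, in electronic energy, above the reactant at its lowest located minimum. Its companion is a -3.3 kcal/mol reaction energy at B3LYP-D3(BJ)/def2-TZVP//B3LYP-D3(BJ)/def2-SVP in the gas phase, in electronic energy, between the reactant and the product, each at its lowest located minimum. From B3LYP-D3(BJ)/def2-SVP to B3LYP-D3(BJ)/def2-TZVP//B3LYP-D3(BJ)/def2-SVP the barrier, counted from the reactant at its lowest located minimum, moves by 0.1 kcal/mol: the two values count as about the same; both barriers are in electronic energy in the gas phase.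

The last single point changes the functional as well as the basis set, and there the calculation arrives at a barrier of 16.2 kcal/mol at PBE0-D3(BJ)/def2-TZVP//B3LYP-D3(BJ)/def2-SVP in the gas phase, in electronic energy, above the reactant at its lowest located minimum. The two ends of the path are then separated by a -3.5 kcal/mol reaction energy at PBE0-D3(BJ)/def2-TZVP//B3LYP-D3(BJ)/def2-SVP in the gas phase, in electronic energy, between the reactant and the product, each at its lowest located minimum. From B3LYP-D3(BJ)/def2-SVP to PBE0-D3(BJ)/def2-TZVP//B3LYP-D3(BJ)/def2-SVP the barrier, counted from the reactant at its lowest located minimum, falls by 1.3 kcal/mol; both barriers are in electronic energy in the gas phase.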